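Seeing `C[C:6](=[CH2:1])/[CH:7]=[CH:8]/C.CN(C)C(=O)[C:9]#[CH:3]>>CN(C)C(=O)[C:9]1=[CH:3][CH2:1][C:6](C)=[CH:7][C@@H:8]1C`, the forecaster thought of the dimethylamide group on C9 as pulling electron density out of the triple bond. It thought of the methyl groups on C6 and C8 as enriching the diene. The forecaster reasoned that this pairing would lower the barrier against that of a bare alkyne and a bare diene. It reasoned that an amide was a weaker acceptor than an ester or a ketone, so the barrier should stand above what those groups would give.

Which end should close ahead of the other? The forecaster reasoned that the two new bonds would form out of step. It argued that the amide would put the electron deficiency on the remote carbon C3, so the terminal carbon C1 should reach C3 first. It expected the methyl group on C8 and the amide on C9 to discourage an early C8-C9 contact. It expected C1-C3 to be the tighter contact and C8-C9 to stay stretched.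

What should the transition state look like as a whole? The forecaster reasoned that building two strong sigma bonds from pi bonds would release much energy, so the transition state should resemble the separated reactants. It pictured the forming bonds as still long, the diene as mildly bent and the triple bond as hardly bent. It concluded that the saddle point would be early.

As drawn, from left to right, this step is a Diels-Alder reaction with an alkyne as the dienophile.

Turning an acyl group about its bond to the alkyne carbon can give more than one saddle point, and only one of them is given here, so its barrier is not shown to be the lowest; a check of eight reactions of amide, aldehyde, trifluoromethyl ketone and diester alkynes (b3lyp-d3bj with def2-svp, up to five starts each) found two to four, the two lowest about the same in height on six, close on two.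

Partner A is `[CH2:1]=[C:6](C)/[CH:7]=[CH:8]/C`, which bears C1, C6, C7 and C8, and partner B is `[CH:3]#[C:9]C(=O)N(C)C`, which bears C3 and C9. The new ring as drawn holds C1, C6, C7, C8, C9 and C3, and two bonds must form to close it, C1-C3 and C8-C9. As drawn, C6-C7 rises to a double bond, C1-C6 and C7-C8 drop to single bonds, and C3-C9 goes from triple to double.

How close do the reacting carbons stand at the saddle point? The optimised structure has C1-C3 at 2.06 Å at the transition state. The forecast of 2.15 Å for C1-C3 proved 0.09 Å too long, which counts as a hit. The other new contact comes out as C8-C9 at 2.57 Å. The forecast of 2.45 Å for C8-C9 proved 0.12 Å too short, which counts as a hit. For scale, the finished ring carries C1-C3 at 1.50 Å at the product end of the path and C8-C9 at 1.51 Å.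

What motion carries the structure over the saddle point? The calculation finds a single imaginary frequency of 437i cm-1. Of the stretching of the two forming bonds in the imaginary mode, C1-C3 makes up 79%.

How far have the bonds come? The charges are IAO charges and the bond orders are of Wiberg's kind, in the IAO basis, at B3LYP-D3(BJ)/def2-SVP. The saddle point carries a C1-C3 bond order of 0.42 at the transition state and a C8-C9 bond order of 0.19. C1-C3 has covered 41% of the way to its product bond order, and C8-C9 has covered 19% of the way to its product bond order. The two forming bonds have made 30% of their change in bond order on average. The computed structure has a synchronicity of 0.64 at the transition state. The blind forecast that the transition state would be early holds: the saddle point is early. Along the diene chain the same point shows a C6-C7 bond order of 1.30 at the transition state, a C1-C6 bond order of 1.45 and a C7-C8 bond order of 1.60. The alkyne bond stands at a C3-C9 bond order of 2.43.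

In what sequence does the path run? Along the path C1-C3 changes before C8-C9, and the path has a single stage.

Which way does charge run between the two molecules? Partner A has given up 0.14 e of charge at the transition state, and partner B has taken up 0.14 e of charge at the transition state.

Now the energies. The level is ωB97M-V/def2-TZVP//B3LYP-D3(BJ)/def2-SVP in the gas phase, the energies are given in enthalpy and a barrier is counted from the separated molecules, unless something else is named. Partner A brings the HOMO of partner A at -6.1 eV at B3LYP-D3(BJ)/def2-SVP and the LUMO of partner A at -0.6 eV at B3LYP-D3(BJ)/def2-SVP. Partner B brings the HOMO of partner B at -6.8 eV at B3LYP-D3(BJ)/def2-SVP and the LUMO of partner B at -0.9 eV at B3LYP-D3(BJ)/def2-SVP. The gap from the HOMO of partner A to the LUMO of partner B at B3LYP-D3(BJ)/def2-SVP, 5.2 eV, is smaller than the gap from the HOMO of partner B to the LUMO of partner A at B3LYP-D3(BJ)/def2-SVP, 6.3 eV.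

What does it cost to distort the two molecules into their saddle-point shapes, and what comes back? The 15.7 kcal/mol of electronic energy to distort partner A, the 11.3 kcal/mol of electronic energy to distort partner B and the electronic interaction energy of -16.4 kcal/mol between them add up to the barrier of 10.6 kcal/mol in electronic energy above the separated molecules at B3LYP-D3(BJ)/def2-SVP in the gas phase. The electronic distortion energy of partner B at B3LYP-D3(BJ)/def2-SVP in the gas phase, 11.3 kcal/mol, is smaller than that of partner A, 15.7 kcal/mol.

What does a surrounding continuum do to the climb? At B3LYP-D3(BJ)/def2-SVP, in electronic energy, a conductor-like polarizable continuum model of acetonitrile in place of the gas phase raises the barrier, counted from the separated molecules, by 1.1 kcal/mol. At B3LYP-D3(BJ)/def2-SVP, in electronic energy, a conductor-like polarizable continuum model of toluene in place of the gas phase moves the barrier, counted from the separated molecules, by 0.7 kcal/mol: the two values count as about the same.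

How much energy does the finished step hold against its start? The calculation arrives at a reaction energy of -60.2 kcal/mol between the separate, relaxed molecules of the two sides, in enthalpy at ωB97M-V/def2-TZVP//B3LYP-D3(BJ)/def2-SVP in the gas phase.

How high, then, is the barrier in enthalpy across the methods? The barrier in enthalpy above the separated molecules in the gas phase, always with the saddle point and the minima on both sides as optimised at B3LYP-D3(BJ)/def2-SVP, comes to 11.0 kcal/mol at B3LYP-D3(BJ)/def2-SVP, 10.1 kcal/mol at B3LYP-D3(BJ)/6-31G(d), 14.6 kcal/mol at B3LYP-D3(BJ)/def2-TZVP, 16.6 kcal/mol at M06-2X/6-311+G(d,p) and 18.3 kcal/mol at ωB97M-V/def2-TZVP. The blind forecast of 21.0 kcal/mol for the barrier in enthalpy above the separated molecules at ωB97M-V/def2-TZVP//B3LYP-D3(BJ)/def2-SVP in the gas phase proved 2.7 kcal/mol too high.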